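A: The forecaster saw the two drawn structures, the bonds that change, the method and the medium. It saw no energy, no length and no bond order of the calculation.

B: Then give me the structures as drawn.

A: The reactant is `[H]/N=[C:3](\C)[O:4]/[C:2](N)=[CH:1]\C` and the product is `[H]/N=[C:3](\C)[CH:1](C)[C:2](N)=[O:4]`. In the reactant C3 bears an imine nitrogen and a methyl group and is bonded to O4. O4 is bonded to C2, which bears an amino group and a double bond to C1. In the product C3 is bonded to C1.

B: And the changes, bond by bond?

A: C3-O4 breaks. C1-C3 forms. C1-C2 drops to a single bond. C2-O4 rises to a double bond. The reacting atoms C1, C2, O4 and C3 make a ring of four atoms at the transition state.

B: What did the forecaster make of that ring?

A: The forecaster reasoned that a four-membered ring with a migrating trigonal carbon would be electronically awkward, so it expected a costly step. It also thought that some features should soften the cost. The forecaster argued that the amino group on C2 would push electron density onto C1, and that C1 could then attack C3. It reasoned that the nitrogen and the methyl group on C3 would let C3 carry partial positive charge. To the forecaster the transition state could therefore be polarised, which it expected to ease the climb.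

B: And the shape of the saddle point?

A: The forecaster judged that the step should release energy by a good margin. From that and the polarised ring it expected bond making and bond breaking to be roughly balanced. It guessed that the breaking bond would be stretched a bit less than the length of the forming one.

B: Now the calculation. Geometry first.

A: The calculation gives lengths of 1.67 Å for C3-O4 and 2.04 Å for C1-C3 at the transition state.

B: What do bond order and charge mean in what comes next?

A: A word on definitions: the charges are IAO charges and the bond orders are of Wiberg's kind, in the IAO basis, at B3LYP-D3(BJ)/def2-SVP on the data set's geometries. With these the calculation gives a C3-O4 bond order of 0.57 at the transition state and a C1-C3 bond order of 0.44. The two flanking bonds show a C1-C2 bond order of 1.18 and a C2-O4 bond order of 1.31.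

B: How far has each changing bond come?

A: On each share: C3-O4 has made 44% of its change in bond order, and C1-C3 has made 45% of its change in bond order. On the pair: at the transition state, C1-C3 and C3-O4 are about equally far along.

B: And the polarisation across the ring?

A: The calculation gives a charge of 0.32 e on C3 at the transition state and a charge of -0.33 e on C1. The oxygen carries a charge of -0.38 e on O4.

B: Before any energy, the convention.

A: On the energies: barriers are counted from the reactant as the data set optimised it on its own; unless something else is named they are given in electronic energy, in the gas phase, at B3LYP-D3/TZVP. The saddle point and the energies, at B3LYP-D3/TZVP, come from the RGD1 data set, which assigned the saddle point to this reaction with a trained classifier and reports no path followed from it at a DFT level; ours, on the data set's geometries, are the bond orders and charges, at B3LYP-D3(BJ)/def2-SVP. The data set lists this step in the opposite direction: the side told here as the reactant is the one that it lists as the product, and the barrier told here is counted from the data set's own energies of the saddle point and of that side.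

B: How high is the climb?

A: The calculation gives a 47.0 kcal/mol barrier in electronic energy at B3LYP-D3/TZVP in the gas phase (above the reactant as the data set optimised it on its own).

B: And the balance between the two sides?

A: The calculation gives a reaction energy in electronic energy at B3LYP-D3/TZVP in the gas phase (between the molecules of the two sides, each as the data set optimised it on its own) that comes to -25.6 kcal/mol.

B: The way back?

A: For the back reaction the calculation gives a 72.6 kcal/mol reverse barrier in electronic energy at B3LYP-D3/TZVP in the gas phase (above the product as the data set optimised it on its own).

B: Then the verdicts, item by item. The forming bond?

A: On C1-C3: the blind forecast of 2.05 Å for C1-C3 at the transition state is 0.01 Å longer than the calculated value and counts as a hit.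

B: The breaking bond?

A: On C3-O4: the forecast of 1.90 Å for C3-O4 is 0.23 Å longer than the calculated value.

B: The position of the saddle point?

A: On the position: the blind forecast that the transition state would be central holds: the saddle point is central.

B: And the barrier?

A: On the barrier: the blind forecast of 33.0 kcal/mol for the barrier in electronic energy at B3LYP-D3/TZVP in the gas phase (above the reactant as the data set optimised it on its own) lies 14.0 kcal/mol under the calculated value.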